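The first partner, `[H]/N=[CH:6]\[C:7]([OH:2])=[CH:10]\C`, is an enol. C7 carries the hydroxyl group O2-H2, the iminomethyl carbon C6 and a double bond to C10, and C10 bears a methyl group. The second partner is the ketene `C=[C:5]=[O:4]`, whose central carbon C5 is doubly bonded to O4 and to a methylene end.

What must happen to reach `[H]/N=[CH:6]\[CH:10](C)[C:7](=[O:2])[C:5](=C)[OH:4]`? C7-C5 forms and joins the two molecules. The proton H2 changes its oxygen: O2-H2 breaks and O4-H2 forms. The iminomethyl group moves to the neighbouring carbon: C7-C6 breaks and C10-C6 forms. As drawn, C7-O2 rises to a double bond, C10-C7 drops to a single bond, and C5-O4 drops to a single bond. In the product C7 is a ketone carbon and the former ketene is an enol.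

What would one expect from the structures alone? The forecaster pictured an addition that sets off a shift of the imine-bearing carbon to the next atom. It reasoned that the attack of C7 on C5 should come first, and that C7-C6 would stretch only once positive character had gathered at C10. The forecaster thought that the migration and the proton transfer would be completed behind the saddle point, so that the path would run in two stages over a single saddle. It reasoned that the new carbon-carbon bond would already be advanced at the saddle and the migration begun, and it expected a late transition state on that account. The forecaster argued that the proton relay to O4 should ease the build-up of charge, but that five bonds changing at once with a shift of this kind should still be costly.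

Two conventions come before the numbers. For the energies, the level is B3LYP-D3(BJ)/def2-SVP in the gas phase and the energies are given in electronic energy, unless something else is named; a barrier is counted from the complex of the two partners. For the bonds, the bond orders are of Wiberg's kind, in the IAO basis.

Where does the transition state lie, and how do the five bonds stand there? The place to look is C7, with its new neighbour C5 and its departing neighbour C6, and the proton between the two oxygens: at 43% of the stretch of the path in which the bonds change the electronic energy at B3LYP-D3(BJ)/def2-SVP in the gas phase is 46.6 kcal/mol above the complex of the two partners, with C10-C6 at 2.23 Å (bond order 0.20), C7-C5 at 1.63 Å (0.77), O4-H2 at 1.59 Å (0.18), C7-C6 at 1.74 Å (0.58), O2-H2 at 1.02 Å (0.68). On the position: the blind forecast that the transition state would be late does not hold: judged by how far the bond changes have come, the transition state is early.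

Do the bonds change one after the other? For the two bonds at C7, the forecast that C7-C5 would change before C7-C6 along the path holds: along the path C7-C6 lags behind C7-C5. The migrating carbon then has to find C10, and along the path C10-C6 lags behind C7-C6. For the proton, along the path O4-H2 and O2-H2 change together. The blind forecast that the path would run in two stages does not hold: the path runs in one stage.

How does the molecule look close to the product end? What remains to be inspected is the contact of C6 with C10 and the place of H2: at 98% of the stretch of the path in which the bonds change the electronic energy at B3LYP-D3(BJ)/def2-SVP in the gas phase is 0.3 kcal/mol below the complex of the two partners, with C10-C6 at 1.71 Å (bond order 0.82), C7-C5 at 1.50 Å (1.00), O4-H2 at 0.98 Å (0.77), C7-C6 at 2.19 Å (0.07), O2-H2 at 1.81 Å (0.09).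

How high is the climb? The path's own top corresponds to a barrier of 46.6 kcal/mol in electronic energy above the complex of the two partners at B3LYP-D3(BJ)/def2-SVP in the gas phase. A single-point energy on the same geometries yields a barrier of 50.7 kcal/mol in electronic energy above the complex of the two partners at ωB97M-V/def2-TZVP//B3LYP-D3(BJ)/def2-SVP in the gas phase. As to the height, the blind forecast of 37.0 kcal/mol for the barrier in electronic energy above the complex of the two partners at B3LYP-D3(BJ)/def2-SVP in the gas phase was 9.6 kcal/mol too low.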